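On seeing `CC(C)[C:1](=O)[CH2:9][C:5](=O)[CH3:7]>>CC(C)[C:1](=O)[CH3:7].O=[C:5]=[CH2:9]`, the forecaster thought of a methyl group moving from one carbonyl carbon to the other.

Start with what the drawing says. The reactant has the methylene carbon C9 between two carbonyl carbons. C1 carries the isopropyl group and C5 carries the methyl carbon C7. In the products C7 is joined to C1, which gives the methyl ketone `[CH3:7][C:1](=O)C(C)C`, and C5 and C9 leave as ketene, `[CH2:9]=[C:5]=O`. So C7-C1 forms, C9-C1 breaks and C7-C5 breaks, while C9-C5 rises to a double bond. The four atoms C1, C9, C5 and C7 make up the ring of the transition state.

The forecaster reasoned that a four-centre shift of an alkyl group is orbitally unfavourable. A saturated methyl carbon would have to bridge two centres with its single bonding orbital, and it would have no lone pair or pi system to lean on. The forecaster thought the carbonyl oxygens would give only limited help by steadying partial charges on the carbons. From this the forecaster concluded that the barrier should sit in the range of thermally forbidden alkyl shifts. At the transition state both breaking bonds should be stretched, with the methyl group roughly midway between its old carbon and its new one. The forecaster guessed a length for C7-C5 and a length for C9-C1. The forecaster reasoned that the four-centre arrangement would need a great deal of bond reorganisation before new bonds were established, so the transition state should be central.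

Now the geometry. Take the methyl group's old bond: the calculation has C7-C5 measuring 1.51 Å at the reactant end of the path and then C7-C5 measuring 2.24 Å at the transition state. The forecast of 2.15 Å for C7-C5 came out 0.09 Å too short, which counts as a hit. The other breaking bond joins C1 to the central methylene, with C9-C1 measuring 1.53 Å at the reactant end of the path and then C9-C1 measuring 1.72 Å at the transition state. The forecast of 2.05 Å for C9-C1 came out 0.33 Å too long. The new bond has its own pair of distances, C7-C1 measuring 1.92 Å and C7-C1 measuring 1.52 Å at the product end of the path. At the transition state the methyl group thus sits nearer its new carbon than the forecast of roughly midway had placed it.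

How far has each bond moved at the top of the climb? Bond orders answer that, and charges are IAO charges and bond orders are Wiberg bond orders in the IAO basis, at B3LYP-D3(BJ)/def2-SVP. The three bonds of the shift carry a C7-C1 bond order of 0.56 at the transition state, a C9-C1 bond order of 0.67 and a C7-C5 bond order of 0.24. The bond that ends up in the ketene has a C9-C5 bond order of 1.21. On the new bond, C7-C1 has covered 56% of the way to its product bond order. On the two old bonds, C9-C1 has covered 29% of the way to its product bond order, and C7-C5 has covered 76% of the way to its product bond order. On average the three forming and breaking bonds stand at 54% of their change in bond order, alongside a synchronicity of 0.77 at the transition state. The blind forecast that the transition state would be central holds: this is a central transition state. Within that structure, at the transition state, C7-C5 is further along than C9-C1. The path has a single stage, and along the path C7-C5 changes before C9-C1.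

Now the two ends of the bond the methyl group leaves. The calculation places a charge of -0.44 e on C7 at the reactant end of the path and a charge of -0.55 e on C7 at the transition state. At the other end stand a charge of 0.40 e on C5 at the reactant end of the path and a charge of 0.50 e on C5 at the transition state.

What does all this cost in energy? What follows is electronic energy at ωB97M-V/def2-TZVP on geometries from B3LYP-D3(BJ)/def2-SVP in the gas phase wherever nothing else is named, with each barrier counted from the minimum at the reactant end of the path. The step as a whole comes with a reaction energy in electronic energy between the minima at the two ends of the path at ωB97M-V/def2-TZVP//B3LYP-D3(BJ)/def2-SVP in the gas phase that comes to 22.3 kcal/mol. As for the climb itself, the barrier in electronic energy above the minimum at the reactant end of the path in the gas phase, always with the saddle point and the minima on both sides as optimised at B3LYP-D3(BJ)/def2-SVP, comes to 88.4 kcal/mol at B3LYP-D3(BJ)/def2-SVP, 89.1 kcal/mol at M06-2X/def2-TZVP and 89.8 kcal/mol at ωB97M-V/def2-TZVP. The blind forecast of 75.0 kcal/mol for the barrier in electronic energy above the minimum at the reactant end of the path at ωB97M-V/def2-TZVP//B3LYP-D3(BJ)/def2-SVP in the gas phase came out 14.8 kcal/mol too low.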